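Notes to self on the chloroketene plus ethyl vinyl ether step. What the forecaster could see: the two drawn reactants, the drawn product, the list of bonds that change, and the method it was asked about. What it could not see: any computed energy, length, bond order or charge.

The structures come before anything else. Partner A is `O=[C:9]=[CH:7]Cl`, which bears C7 and C9, and partner B is `[CH2:3]=[CH:8]OCC`, which bears C3 and C8. The labelled reaction is `O=[C:9]=[CH:7]Cl.CCO[CH:8]=[CH2:3]>>CCO[C@@H:8]1[C@@H:7](Cl)[C:9](=O)[CH2:3]1`. C9 is the middle carbon of the cumulated unit and carries the oxygen. C7 is the end carbon with the chlorine. In the other molecule C8 bears the ethoxy group and C3 is the methylene end. The product `CCO[C@H:8]1[CH2:3][C:9](=O)[C@@H:7]1Cl` is a four-membered ring ketone. Two new bonds are needed, C9-C3 and C7-C8.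

Now the forecast, retold briefly. The forecaster reasoned that C9 would be the electrophilic centre and that the ethoxy group would make C3 the nucleophilic end. It expected the contact between these two carbons to carry the transition state and to be partly made there. The other new bond was expected to stay long, since the forecaster pictured positive charge on C8 supported by the ethoxy oxygen and that negative charge on C7 would be supported by chlorine and carbonyl. For the barrier, the forecaster argued that chlorine should sharpen the electrophile and that the ethoxy group should activate the alkene. On the position of the saddle point, the forecaster judged that ring closure and the bending of the cumulated unit would come after the top, so the transition state should be early.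

On to the computed geometry. The optimised saddle point has C9-C3 at 1.85 Å at the transition state. The forecast of 2.00 Å for C9-C3 is 0.15 Å longer than the calculated value and counts as a hit. For the second contact, the same structure shows C7-C8 at 2.72 Å. As to that distance, the forecast of 2.80 Å for C7-C8 is 0.08 Å longer than the calculated value and counts as a hit. The frequency analysis leaves a single imaginary frequency of 277i cm-1, and C9-C3 makes up 92% of the stretching of the two forming bonds in the imaginary mode.

A convention is needed for how far the bonds have come: charges are IAO charges and bond orders are Wiberg bond orders in the IAO basis, at B3LYP-D3(BJ)/def2-SVP. By that measure C9-C3 has covered 53% of the way to its product bond order at the transition state, while C7-C8 has covered 13% of the way to its product bond order. Worth keeping too: on average the two forming bonds stand at 33% of their change in bond order. Where the saddle point lies on the path: the blind forecast that the transition state would be early holds: the saddle point is early.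

Charge flow, for later reference: partner B has given up 0.34 e of charge at the transition state.

Finally the energy, with its convention: unless something else is named, an energy here is an electronic energy at ωB97M-V/def2-TZVP on geometries from B3LYP-D3(BJ)/def2-SVP in the gas phase, and a barrier is counted from the complex of the two partners. The climb comes out as a 13.0 kcal/mol barrier in electronic energy above the complex of the two partners at ωB97M-V/def2-TZVP//B3LYP-D3(BJ)/def2-SVP in the gas phase. The blind forecast of 13.0 kcal/mol for the barrier in electronic energy above the complex of the two partners at ωB97M-V/def2-TZVP//B3LYP-D3(BJ)/def2-SVP in the gas phase is exactly the calculated value and counts as a hit.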